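The question is how high the barrier is for `C(c1c(nc2n(cc(n2)C(c2ccccc2)=O)c1C)SC)[CH:2]=[CH2:9].Fc1ccc([C:1]#[N+:6][O-:7])cc1>>c1(C(=O)c2cn3c(c(c(nc3n2)SC)C[C@@H:2]2[O:7][N:6]=[C:1]([CH2:9]2)c2ccc(F)cc2)C)ccccc1`, and how long the forming bonds C9-C1 and C2-O7 are at the transition state.

The forecaster thought that both new bonds would form in one step, with the nitrile oxide adding across the terminal double bond of the side chain. The forecaster saw the structures, the changing bonds, the method and the questions, but no number. It reasoned that the alkene would behave as a plain alkyl-substituted one, because a methylene would keep the fused ring from acting on it electronically. The para fluorine was thought to have only a small effect on the dipole. The forecaster argued that the fused ring could make dispersion contact with the approaching fluorophenyl ring. That contact should lower the barrier slightly. The forecaster judged that the nitrile oxide would have to bend at C1 and at nitrogen. It inferred from the exothermic reaction that the transition state should be early. The forecaster concluded that the barrier would come slightly under the value it assumed for a simple alkene.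

The forecaster expected a mildly asynchronous transition state. It expected bond formation at the terminal carbon C9 to be further advanced than at the more substituted C2. It thought C9-C1 would be the shorter of the two contacts. It reasoned that carbon-oxygen contacts would typically be longer in such structures, so C2-O7 should be the longer contact.

The drawing shows a cycloaddition of a nitrile oxide to a terminal alkene.

In the reactants, C2 and C9 are the two alkene carbons, and C1, N6 and O7 make up the nitrile oxide unit. In the product, C1 bears the fluorophenyl ring and a double bond to N6, and O7 links N6 to C2.

The source of the energies and coordinates is a neural network potential, OrbMol v2. The potential mimics ωB97M-V with def2-TZVPD. Geometries and energies both include a correction from a small network taught on similar steps at the potential's target DFT level. The scale is gas-phase electronic energy, from the separated molecules.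

This step has a -53.3 kcal/mol reaction energy between the separate, relaxed molecules of both sides. For the climb, the calculation yields an activation barrier of 11.2 kcal/mol. The blind forecast of 9.0 kcal/mol for the barrier lies 2.2 kcal/mol under the calculated value. A single starting conformer lies behind the barrier.

Now the geometry of the two new bonds. The product has C9-C1 measuring 1.51 Å in the path's last minimum and C2-O7 at 1.44 Å at the end of the path. GFN2-xTB yielded the Wiberg bond orders and the charges. The two new bonds carry a C9-C1 bond order of 0.29 at the saddle and a C2-O7 bond order of 0.21. Beside them, the calculation finds a C9-C2 bond order of 1.66, a C1-N6 bond order of 2.07 and an N6-O7 bond order of 1.37.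

The computed saddle point has a C9-C1 distance of 2.13 Å in the transition state. The guess of 2.25 Å for C9-C1 is 0.12 Å longer than the calculated value. The carbon-oxygen contact comes out as C2-O7 at 2.26 Å at the transition state. The forecast of 2.40 Å for C2-O7 is 0.14 Å longer than the calculated value.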